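The reactant is `[H]/N=C(\C)C[C@@H](N)O`, with labels `[H]/N=[C:4](\C)[CH2:1][C@@H:8](N)[OH:3]`. C4 is an imine carbon that carries a methyl group and the methylene carbon C1. C1 is joined in turn to C8, and C8 bears an amino group and the hydroxyl oxygen O3. The products are `C=CN` and `[H]/N=C(\C)O`.

Which bonds must change? C4-O3 forms. C1-C4 breaks. C8-O3 breaks. In the drawing, C8-C1 rises to a double bond. The oxygen keeps its hydrogen and moves from one carbon to the other. The reacting atoms O3, C8, C1 and C4 make a ring of four atoms at the transition state.

What would one expect from the structures alone? The forecaster reasoned that the lone pair of the amino group on C8 could push the hydroxyl oxygen out. It reasoned that C8-O3 should therefore stretch before C1-C4 lets go. The forecaster pictured a path in two stages over one saddle point, a stretching of the carbon-oxygen bond and then a redistribution of the other bonds. It expected the four-membered arrangement to make the climb costly, and it thought that the amino group and the imine nitrogen would ease that cost. The transition state should, in the forecaster's view, be central.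

Two conventions are needed for following the path. On energies, what follows is electronic energy at B3LYP-D3(BJ)/def2-SVP in the gas phase wherever nothing else is named, with each barrier counted from the minimum at the reactant end of the path. On bonds, by bond order is meant the Wiberg bond order in the IAO basis, by charge the IAO charge.

Where do the atoms stand at the start of the stretch? The distance from O3 to the imine carbon is the thing to look at: at 2% of the stretch of the path in which the bonds change the electronic energy at B3LYP-D3(BJ)/def2-SVP in the gas phase is 18.1 kcal/mol above the minimum at the reactant end of the path, with C4-O3 at 2.25 Å (bond order 0.05), C1-C4 at 1.52 Å (0.98), C8-O3 at 1.50 Å (0.87).

Where is the top? In the calculation, the transition state comes at 55% of the stretch of the path in which the bonds change. The three bonds of the ring are worth reading side by side there: at 55% of the stretch of the path in which the bonds change the electronic energy at B3LYP-D3(BJ)/def2-SVP in the gas phase is 68.6 kcal/mol above the minimum at the reactant end of the path, with C4-O3 at 1.60 Å (bond order 0.66), C1-C4 at 1.64 Å (0.79), C8-O3 at 2.12 Å (0.25).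

Do the bonds change one after the other? Each bond has its own midpoint. For the bond from oxygen to C8, C8-O3 is half changed at 40% of the stretch of the path in which the bonds change. For the new bond to the imine carbon, C4-O3 is half changed at 48% of that stretch. For the carbon-carbon bond, C1-C4 is half changed at 74% of that stretch. On the sequence, the blind forecast that C8-O3 would change before C1-C4 along the path holds: along the path C8-O3 changes before C1-C4. Along the path C1-C4 lags behind C4-O3.

How is the carbon-carbon bond placed at the saddle point itself? There, at the transition state, C1-C4 is less advanced than C8-O3, and at the transition state, C1-C4 is less advanced than C4-O3.

What of the position of the saddle point? The blind forecast that the transition state would be central holds: judged by how far the bond changes have come, the transition state is central.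

Does the path divide into parts? As to its shape, the forecast that the path would run in two stages does not hold: the path has a single stage.

How high is the climb? The path's own level yields a 68.6 kcal/mol barrier in electronic energy above the minimum at the reactant end of the path at B3LYP-D3(BJ)/def2-SVP in the gas phase. A single-point energy on the same geometries leads to a 70.2 kcal/mol barrier in electronic energy above the minimum at the reactant end of the path at ωB97M-V/def2-TZVP//B3LYP-D3(BJ)/def2-SVP in the gas phase. Concerning the height, the blind forecast of 46.0 kcal/mol for the barrier in electronic energy above the minimum at the reactant end of the path at B3LYP-D3(BJ)/def2-SVP in the gas phase was 22.6 kcal/mol too low.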